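On seeing `[H]/N=[N:3]\[C:9](=N/[H])[N:8](C)[CH2:4]C`, the forecaster pictured the ethyl carbon bridging two nitrogens inside a closed loop of four atoms. The forecaster reasoned that a saturated carbon would overlap poorly with both nitrogens at once. It reasoned that the electron count would offer no comfortable arrangement for such a loop, so the climb was expected to exceed that of ordinary polar additions.

What do the drawn structures themselves require? The whole step is `[H]/N=[N:3]\[C:9](=N/[H])[N:8](C)[CH2:4]C>>[H]/N=[N:3]/[CH2:4]C.C[N:8]=[C:9]=N`. In the reactant C4 is bonded to N8, and N3 is bonded to C9. In the products C4 is bonded to N3. C4-N3 forms, C4-N8 breaks, and C9-N3 breaks. The four labelled atoms make up the ring of the transition state. One molecule goes in and two come out, `[H]/N=N/CC` and `CN=C=N`.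

What help did the forecaster see in the groups? The forecaster thought that the lone pair on the azo nitrogen could begin to bond to the ethyl carbon. It reasoned that the lone pair of the amidine nitrogen would fold in toward the amidine carbon as that carbon's bond to the azo nitrogen stretched. The two methyl groups were expected to be spectators.

Where did the forecaster place the saddle point? The forecaster judged that the products should lie somewhat above the reactant in energy. It reasoned that the old bonds would be stretched and that the new bond would be only partly made. The transition state was expected to be central, with one length guessed for the forming bond and one for the breaking bond to the amidine carbon.

What does the geometry look like at the saddle point? The calculation gives C4-N3 at 2.14 Å and C4-N8 at 2.39 Å and C9-N3 at 1.49 Å at the transition state. On the two bonds to the ethyl carbon: C4-N3 at the transition state, 2.14 Å, is shorter than C4-N8, 2.39 Å.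

How far has each bond changed there? A word on terms is needed: by bond order is meant the Wiberg bond order in the IAO basis, by charge the IAO charge, at B3LYP-D3(BJ)/def2-SVP on the data set's geometries. On the bonds of the ethyl carbon: C4-N3 has made 35% of its change in bond order at the transition state, and C4-N8 has made 67% of its change in bond order. For the third bond the calculation finds that C9-N3 has made 19% of its change in bond order. Across the set, on average the three forming and breaking bonds stand at 41% of their change in bond order. The calculation also gives an N8-C9 bond order of 1.35.

How high is the climb? A convention comes before the figures: unless something else is named, an energy here is an electronic energy at B3LYP-D3/TZVP in the gas phase, and a barrier is counted from the reactant as the data set optimised it on its own. The RGD1 data set gives the energies, at B3LYP-D3/TZVP; ours, on the set's geometries, are the bond orders and charges, at B3LYP-D3(BJ)/def2-SVP; the set assigned the saddle point to this reaction with a trained classifier, and it reports no path followed from it at a DFT level. The calculation gives a 76.6 kcal/mol barrier in electronic energy at B3LYP-D3/TZVP in the gas phase (above the reactant as the data set optimised it on its own). Between the two sides it gives a reaction energy in electronic energy at B3LYP-D3/TZVP in the gas phase (between the molecules of the two sides, each as the data set optimised it on its own) that comes to 16.1 kcal/mol. For the way back it gives a reverse barrier of 60.4 kcal/mol in electronic energy at B3LYP-D3/TZVP in the gas phase (above the separate products, each as the data set optimised it on its own).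

How does the forecast stand against these figures, item by item? On the barrier: the blind forecast of 47.0 kcal/mol for the barrier in electronic energy at B3LYP-D3/TZVP in the gas phase (above the reactant as the data set optimised it on its own) lies 29.6 kcal/mol under the calculated value. On the forming bond: the blind forecast of 2.10 Å for C4-N3 at the transition state is 0.04 Å shorter than the calculated value and counts as a hit. On the bond between the azo nitrogen and the amidine carbon: the forecast of 1.75 Å for C9-N3 is 0.26 Å longer than the calculated value. On the look of the transition state: the blind forecast that the transition state would be central holds: the saddle point is central.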